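Which groups sit on or next to the reacting atoms of `Fc1cc(F)cc(-c2cccc[n:3]2)c1.C[C:5](=[O:4])[O:2][OH:6]>>Fc1cc(F)cc(-c2cccc[n+:3]2[O-:6])c1.C[C:5]([OH:4])=[O:2]`?

As drawn, from left to right, this step is an oxidation of a pyridine at nitrogen to its N-oxide by a peracid.

N3 is the ring nitrogen of the pyridine. It is bonded to two ring carbons and carries no substituent. One of these carbons bears a phenyl ring with a fluorine at each of its two meta positions, and the other bears a hydrogen. In the peracid, O6 is the outer oxygen of the peroxide link, bonded to H6 and O2. O2 is bonded to C5, which also carries a methyl group and the double-bonded O4.

Which molecules stand on each side? On the left are the aryl-substituted pyridine and peracetic acid. On the right are the N-oxide of that pyridine and acetic acid. In the N-oxide, N3 carries a formal positive charge and O6 a formal negative charge, and the molecule is neutral overall. In the acetic acid, C5 is double-bonded to O2 and single-bonded to O4, and O4 bears the former H6.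

Which bonds are new and which are gone? Two bonds are new on the product side, N3-O6 and H6-O4. Two are gone, O6-H6 and O6-O2. O6 passes from O2 to N3, and H6 passes from O6 to O4.

What changes between C5 and its two oxygens? C5-O2 rises to a double bond, and C5-O4 drops to a single bond.

The comparison is of electronic energies in the gas phase; only the level of the energy changes: the geometries are those of B3LYP-D3(BJ)/def2-SVP; reaction energies are differences between the separate, relaxed molecules of the two sides.

The reaction energy of this step is -22.9 kcal/mol at B3LYP-D3(BJ)/def2-SVP, -21.9 kcal/mol at B3LYP-D3(BJ)/def2-TZVP; that is a shift of +1.0 kcal/mol.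

Within the class, over 58 counted steps, the median shift is +0.9 kcal/mol, with eight of ten between +0.8 kcal/mol and +1.5 kcal/mol; this step is among those counted and lies inside that span.

With a further step of this class in hand, the reaction energy at B3LYP-D3(BJ)/def2-TZVP is estimated as the one at B3LYP-D3(BJ)/def2-SVP plus 0.9 kcal/mol, give or take 0.6 kcal/mol (how far the span above reaches from its median); such a margin covers the move from one level to the other and says nothing of the error left at the second.

For this step the rule yields -22.9 kcal/mol plus 0.9 kcal/mol, that is -22.0 kcal/mol, against -21.9 kcal/mol at B3LYP-D3(BJ)/def2-TZVP, 0.1 kcal/mol away, inside the margin.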